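`CC(=O)[CH:9]=[N+:1]=[N-:7].FC(F)[C:2]#[CH:4]`

In both reactions a difluoromethyl group sits on C2 of the alkyne `FC(F)[C:2]#[CH:4]`, and C4, at the end of the triple bond, carries a hydrogen. What differs is the group on C9 of the diazo compound: an acetyl group in `CC(=O)[CH:9]=[N+:1]=[N-:7]`, a trimethylsilyl group in `C[Si](C)(C)[CH:9]=[N+:1]=[N-:7]`. Drawn in full, the acetyl reaction is `CC(=O)[CH:9]=[N+:1]=[N-:7].FC(F)[C:2]#[CH:4]>>CC(=O)[C@H:9]1[N:1]=[N:7][C:2](C(F)F)=[CH:4]1`, and the trimethylsilyl reaction is `C[Si](C)(C)[CH:9]=[N+:1]=[N-:7].FC(F)[C:2]#[CH:4]>>C[Si](C)(C)[C@@H:9]1[N:1]=[N:7][C:2](C(F)F)=[CH:4]1`. C9-C4 and N7-C2 are the new bonds, and a five-membered ring closes. The group that changes sits on an atom that gains a bond.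

What should swapping that group do? The forecaster reasoned that the two fluorines would leave the alkyne electron-poor. It reasoned that the barrier would depend on how strongly C9 could donate into the alkyne. The forecaster argued that the acetyl group would pull density off C9 into its carbonyl and make C9 a weaker donor. The forecaster expected part of that conjugation to be lost as C9 bends toward C4. The trimethylsilyl group should do the reverse, making C9 distinctly more nucleophilic with nothing conjugated to give up. The forecaster expected the trimethylsilyl member to have the lower barrier, by a margin typical of swapping a conjugating acceptor for a donor on the attacking carbon.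

Read every energy as electronic energy at ωB97M-V/def2-TZVP on geometries from B3LYP-D3(BJ)/def2-SVP in the gas phase unless the sentence names something else, and every barrier as measured from the separated molecules. The blind forecast that the trimethylsilyl member would have the lower barrier holds: the barrier in electronic energy above the separated molecules at ωB97M-V/def2-TZVP//B3LYP-D3(BJ)/def2-SVP in the gas phase for the acetyl member, 15.1 kcal/mol, is higher than that for the trimethylsilyl member, 13.1 kcal/mol. On the size of the gap, the blind forecast of 3.0 kcal/mol for the gap by which the trimethylsilyl member would lie below the other, both barriers taken in electronic energy above the separated molecules at ωB97M-V/def2-TZVP//B3LYP-D3(BJ)/def2-SVP in the gas phase, came out 1.0 kcal/mol too large, which counts as a hit. For the swap made on C9, the calculation finds that the barrier in electronic energy above the separated molecules at ωB97M-V/def2-TZVP//B3LYP-D3(BJ)/def2-SVP in the gas phase of the trimethylsilyl member lies 2.0 kcal/mol below that of the acetyl member. A second pair of barriers stands beside these: the barrier in electronic energy above the separated molecules at B3LYP-D3(BJ)/def2-SVP in the gas phase for the acetyl member, 11.8 kcal/mol, is higher than that for the trimethylsilyl member, 8.8 kcal/mol.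

Where does each path end? The reaction energy in electronic energy between the separate, relaxed molecules of the two sides at ωB97M-V/def2-TZVP//B3LYP-D3(BJ)/def2-SVP in the gas phase for the acetyl member, -52.1 kcal/mol, is higher than that for the trimethylsilyl member, -62.3 kcal/mol.

What do the two transition states look like? The bond orders are of Wiberg's kind, in the IAO basis and the charges are IAO charges, at B3LYP-D3(BJ)/def2-SVP. In the calculation, the transition state is early in both members. The forming bonds C9-C4 and N7-C2 are the place to start, with the atoms at their ends. The two members are about the same in the mean share of their change in bond order that the two forming bonds have made, the charge on C4, the charge on C2 and the synchronicity, all at the transition state.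

C9 carries the changed group, and its charge is the next thing to ask about. At this atom, the charge on C9 at the transition state of the acetyl member, -0.16 e, is more positive than that at the transition state of the trimethylsilyl member, -0.40 e. The terminal nitrogen of the chain is N7, which gains the other new bond. There, the charge on N7 at the transition state of the trimethylsilyl member, -0.11 e, is more negative than that at the transition state of the acetyl member, -0.06 e.

Does the charge on N7 go along with the barrier in this pair?

In this pair the lower barrier in electronic energy above the separated molecules at ωB97M-V/def2-TZVP//B3LYP-D3(BJ)/def2-SVP in the gas phase goes with the more negative charge on N7 at the transition state.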